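`C[C:7]([CH:6]=[CH2:3])=[CH2:4].C1CC1[CH:8]=[O:9]`

You ask: what moves along with the barrier when the group on C7 of the diene is swapped?

Let us start with the drawn structures. Take the methyl member: `C[C:7]([CH:6]=[CH2:3])=[CH2:4].C1CC1[CH:8]=[O:9]>>C[C:7]1=[CH:6][CH2:3][C@H:8](C2CC2)[O:9][CH2:4]1`. The diene `[CH2:3]=[CH:6][C:7](=[CH2:4])C` is a chain of four carbons, C3, C6, C7 and C4, with a double bond C3-C6 at one side and a double bond C7-C4 at the other. C3 and C4 are its two methylene ends, and neither carries a substituent. The group that varies stands on C7, an inner carbon of the chain, and C7 is bonded directly to C4. The partner `[O:9]=[CH:8]C1CC1` is the same aldehyde in all seven members: C8 carries one hydrogen and a cyclopropyl ring, and it is doubly bonded to O9.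

All members share one set of bond changes. Two bonds form, C3-C8 and C4-O9, and the atoms C3, C6, C7, C4, O9 and C8 make up a ring of six atoms at the transition state. C3-C6 drops to a single bond, C7-C4 drops to a single bond, and C8-O9 drops to a single bond, while C6-C7 rises to a double bond. The formyl product `O=C[C:7]1=[CH:6][CH2:3][C@H:8](C2CC2)[O:9][CH2:4]1` lets you see the outcome: a ring holding one oxygen, with the cyclopropyl ring on C8 and the varied group still on C7.

Now for what differs, which is the group on C7 and nothing else. Four members attach a carbon to C7: the formyl diene `[CH2:3]=[CH:6][C:7](=[CH2:4])C=O`, the trifluoromethyl diene `[CH2:3]=[CH:6][C:7](=[CH2:4])C(F)(F)F`, the methyl diene `[CH2:3]=[CH:6][C:7](=[CH2:4])C` and the cyano diene `[CH2:3]=[CH:6][C:7](=[CH2:4])C#N`. The formyl carbon has a double bond to oxygen, the trifluoromethyl carbon has three fluorine atoms, the methyl carbon has three hydrogen atoms, and the cyano carbon has a triple bond to nitrogen. The other three members attach a halogen atom directly to C7: the chloro diene `C=CC(=C)Cl`, the fluoro diene `C=CC(=C)F` and the bromo diene `C=CC(=C)Br`.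

That leaves two open questions. How high is the barrier in each member? And which other quantity changes from member to member along with it?

A word on the energies: energies are given in electronic energy at ωB97M-V/def2-TZVP//B3LYP-D3(BJ)/def2-SVP in the gas phase, unless something else is named, and a barrier is counted from the separated molecules. In the calculation, the lowest barrier in electronic energy above the separated molecules at ωB97M-V/def2-TZVP//B3LYP-D3(BJ)/def2-SVP in the gas phase in the series is 24.1 kcal/mol, for the formyl member. Set beside it, the highest barrier in electronic energy above the separated molecules at ωB97M-V/def2-TZVP//B3LYP-D3(BJ)/def2-SVP in the gas phase in the series is 32.4 kcal/mol, for the fluoro member. Among the remaining members, the barrier in electronic energy above the separated molecules at ωB97M-V/def2-TZVP//B3LYP-D3(BJ)/def2-SVP in the gas phase for the trifluoromethyl member, 26.2 kcal/mol, is lower than that for the methyl member, 30.6 kcal/mol. Next, the barrier in electronic energy above the separated molecules at ωB97M-V/def2-TZVP//B3LYP-D3(BJ)/def2-SVP in the gas phase for the chloro member, 29.9 kcal/mol, is higher than that for the cyano member, 26.9 kcal/mol. One member remains, with a barrier of 29.3 kcal/mol in electronic energy above the separated molecules at ωB97M-V/def2-TZVP//B3LYP-D3(BJ)/def2-SVP in the gas phase for the bromo member. Across the series the calculation finds a range of 8.3 kcal/mol between the lowest and the highest value of the barrier in electronic energy above the separated molecules at ωB97M-V/def2-TZVP//B3LYP-D3(BJ)/def2-SVP in the gas phase in the series.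

Two new bonds are being made, and each has a distance at the saddle point. Those distances are the next thing to look at. With carbon on C7, the optimised structures have lengths of 2.13 Å for C3-C8 and 1.89 Å for C4-O9 at the transition state of the formyl member, lengths of 2.10 Å for C3-C8 and 1.93 Å for C4-O9 at the transition state of the trifluoromethyl member and lengths of 2.13 Å for C3-C8 and 1.90 Å for C4-O9 at the transition state of the cyano member. Methyl has lengths of 2.05 Å for C3-C8 and 2.02 Å for C4-O9 at the transition state of the methyl member. With a halogen atom on C7, the structures have lengths of 2.05 Å for C3-C8 and 1.97 Å for C4-O9 at the transition state of the chloro member, lengths of 2.02 Å for C3-C8 and 2.01 Å for C4-O9 at the transition state of the fluoro member and lengths of 2.06 Å for C3-C8 and 1.97 Å for C4-O9 at the transition state of the bromo member.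

Does the distance C3-C8 at the transition state go along with the barrier?

Among the seven members, in every pair that differs in both, the lower barrier in electronic energy above the separated molecules at ωB97M-V/def2-TZVP//B3LYP-D3(BJ)/def2-SVP in the gas phase goes with the longer C3-C8 distance at the transition state; in five further pairs the barrier differs though that distance does not.

Now the distance C4-O9.

Among the seven members, in every pair that differs in both, the lower barrier in electronic energy above the separated molecules at ωB97M-V/def2-TZVP//B3LYP-D3(BJ)/def2-SVP in the gas phase goes with the shorter C4-O9 distance at the transition state; in two further pairs the barrier differs though that distance does not.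

Now the reaction energies of the seven members. The computed values start with a reaction energy for the formyl member of -28.3 kcal/mol in electronic energy between the separate, relaxed molecules of the two sides at ωB97M-V/def2-TZVP//B3LYP-D3(BJ)/def2-SVP in the gas phase and a reaction energy for the trifluoromethyl member of -26.9 kcal/mol in electronic energy between the separate, relaxed molecules of the two sides at ωB97M-V/def2-TZVP//B3LYP-D3(BJ)/def2-SVP in the gas phase. Next stand a reaction energy for the methyl member of -24.7 kcal/mol in electronic energy between the separate, relaxed molecules of the two sides at ωB97M-V/def2-TZVP//B3LYP-D3(BJ)/def2-SVP in the gas phase and a reaction energy for the cyano member of -25.9 kcal/mol in electronic energy between the separate, relaxed molecules of the two sides at ωB97M-V/def2-TZVP//B3LYP-D3(BJ)/def2-SVP in the gas phase. The halogen atoms bring a reaction energy for the chloro member of -25.2 kcal/mol in electronic energy between the separate, relaxed molecules of the two sides at ωB97M-V/def2-TZVP//B3LYP-D3(BJ)/def2-SVP in the gas phase and a reaction energy for the fluoro member of -23.0 kcal/mol in electronic energy between the separate, relaxed molecules of the two sides at ωB97M-V/def2-TZVP//B3LYP-D3(BJ)/def2-SVP in the gas phase, and beside them a reaction energy for the bromo member of -25.5 kcal/mol in electronic energy between the separate, relaxed molecules of the two sides at ωB97M-V/def2-TZVP//B3LYP-D3(BJ)/def2-SVP in the gas phase.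

Does the reaction energy go along with the barrier here?

Among the seven members, in every pair that differs in both, the lower barrier in electronic energy above the separated molecules at ωB97M-V/def2-TZVP//B3LYP-D3(BJ)/def2-SVP in the gas phase goes with the lower reaction energy between the separate, relaxed molecules of the two sides; in three further pairs the barrier differs though the reaction energy does not.

Let us turn to how far the new bonds have come. For this, by bond order is meant the Wiberg bond order in the IAO basis, by charge the IAO charge, at B3LYP-D3(BJ)/def2-SVP. In the formyl member, C3-C8 has covered 41% of the way to its product bond order at the transition state of the formyl member, and C4-O9 has covered 45% of the way to its product bond order. The calculation's verdict on that pair is plain: C4-O9 and C3-C8 are about equally far along at the transition state of the formyl member. For the cyano member, C3-C8 has covered 41% of the way to its product bond order at the transition state of the cyano member, and C4-O9 has covered 45% of the way to its product bond order; here too, at the transition state of the cyano member, C4-O9 and C3-C8 are about equally far along. For the trifluoromethyl member, C3-C8 has covered 43% of the way to its product bond order at the transition state of the trifluoromethyl member, and C4-O9 has covered 43% of the way to its product bond order; again, at the transition state of the trifluoromethyl member, C3-C8 and C4-O9 are about equally far along.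

What about C4, the methylene end bonded to C7 in every member? With carbon on C7, the calculation has a charge of -0.10 e on C4 at the transition state of the formyl member, a charge of -0.11 e on C4 at the transition state of the trifluoromethyl member and a charge of -0.10 e on C4 at the transition state of the cyano member, and methyl has a charge of -0.13 e on C4 at the transition state of the methyl member. With a halogen atom on C7, it has a charge of -0.14 e on C4 at the transition state of the chloro member, a charge of -0.17 e on C4 at the transition state of the fluoro member and a charge of -0.13 e on C4 at the transition state of the bromo member.

And where does the saddle point sit on the path from the two molecules to the ring? The transition state is central in all seven members.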